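Let's start at the board, with the drawing: `c1ccc([C:3]#[N+:9][S-:2])cc1.Brc1ccc([CH:1]=[CH2:5])cc1>>Brc1ccc([C@@H:1]2[C:3](c3ccccc3)=[N:9][S:2][CH2:5]2)cc1`. What sits on the reacting atoms? On the left, a phenyl ring sits on C3, and C3 is drawn with a triple bond to N9, which carries the positive formal charge. S2 hangs on N9 and carries the negative one. In the other molecule a bromophenyl ring sits on C1, and C5 is a methylene end. Now read across the arrow. C3-C1 forms, and S2-C5 forms. C1-C5 drops to a single bond, and C3-N9 is drawn double on the right. The product as drawn holds a five-membered ring.

As drawn, from left to right, this step is a 1,3-dipolar cycloaddition of a nitrile sulfide to an alkene.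

So how high is the barrier? And when you quote it, which number do you mean? How far does it move with the kind of energy, with the level of theory, with the medium? Let's take these one at a time.

First you need a convention: energies are given in electronic energy at ωB97M-V/def2-TZVP//B3LYP-D3(BJ)/def2-SVP in the gas phase and a barrier is counted from the separated molecules, unless something else is named. On that footing the step has a 5.3 kcal/mol barrier at ωB97M-V/def2-TZVP//B3LYP-D3(BJ)/def2-SVP in the gas phase, in electronic energy, above the separated molecules.

What happens as you leave the bare electronic energy? The next kind gives a 6.0 kcal/mol barrier at ωB97M-V/def2-TZVP//B3LYP-D3(BJ)/def2-SVP in the gas phase, in electronic energy with zero-point energy, above the separated molecules. Then comes a 5.6 kcal/mol barrier at ωB97M-V/def2-TZVP//B3LYP-D3(BJ)/def2-SVP in the gas phase, in enthalpy, above the separated molecules.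

The free energy of activation is the Gibbs energy of the transition state minus that of the reactants, the quantity that enters the rate constant. Here the step shows a 19.0 kcal/mol barrier at ωB97M-V/def2-TZVP//B3LYP-D3(BJ)/def2-SVP in the gas phase, in free energy (harmonic, 1 atm), above the separated molecules. Change the treatment of the low modes and you read a 20.2 kcal/mol barrier at ωB97M-V/def2-TZVP//B3LYP-D3(BJ)/def2-SVP in the gas phase, in free energy (low modes after Grimme, 1 atm), above the separated molecules. Change the standard state and the two free energies become a 17.1 kcal/mol barrier at ωB97M-V/def2-TZVP//B3LYP-D3(BJ)/def2-SVP in the gas phase, in free energy (harmonic, 1 M), above the separated molecules and an 18.3 kcal/mol barrier at ωB97M-V/def2-TZVP//B3LYP-D3(BJ)/def2-SVP in the gas phase, in free energy (low modes after Grimme, 1 M), above the separated molecules.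

What about the level of theory? In the calculation, the barrier in electronic energy above the separated molecules in the gas phase, always with the saddle point and the minima on both sides as optimised at B3LYP-D3(BJ)/def2-SVP, comes to 2.1 kcal/mol at B3LYP-D3(BJ)/def2-SVP, 16.9 kcal/mol at B3LYP/6-31G(d), 2.2 kcal/mol at B3LYP-D3(BJ)/6-31G(d), 8.0 kcal/mol at M06-2X/def2-TZVP and 5.3 kcal/mol at ωB97M-V/def2-TZVP. Take these against the level of the geometry itself, one at a time. With B3LYP-D3(BJ)/def2-SVP as the reference, B3LYP/6-31G(d)//B3LYP-D3(BJ)/def2-SVP gives a barrier, counted from the separated molecules, that is 14.8 kcal/mol higher, in electronic energy in the gas phase. Next, with B3LYP-D3(BJ)/def2-SVP as the reference, B3LYP-D3(BJ)/6-31G(d)//B3LYP-D3(BJ)/def2-SVP moves the barrier, counted from the separated molecules, by no more than 0.1 kcal/mol, in electronic energy in the gas phase: the two values count as about the same. Then, with B3LYP-D3(BJ)/def2-SVP as the reference, M06-2X/def2-TZVP//B3LYP-D3(BJ)/def2-SVP gives a barrier, counted from the separated molecules, that is 5.9 kcal/mol higher, in electronic energy in the gas phase.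

And the medium? To begin, going from the gas phase to a conductor-like polarizable continuum model of toluene at B3LYP-D3(BJ)/def2-SVP, in electronic energy, raises the barrier, counted from the separated molecules, by 1.5 kcal/mol. Next, going from the gas phase to the SMD (solvation model based on density) continuum model of toluene at B3LYP-D3(BJ)/def2-SVP, in electronic energy, raises the barrier, counted from the separated molecules, by 3.2 kcal/mol. Then, going from the gas phase to a conductor-like polarizable continuum model of acetonitrile at B3LYP-D3(BJ)/def2-SVP, in electronic energy, raises the barrier, counted from the separated molecules, by 2.9 kcal/mol. Finally, going from the gas phase to the SMD (solvation model based on density) continuum model of acetonitrile at B3LYP-D3(BJ)/def2-SVP, in electronic energy, raises the barrier, counted from the separated molecules, by 3.6 kcal/mol.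

Where does the step lead? The step has a reaction energy of -29.2 kcal/mol at B3LYP-D3(BJ)/def2-SVP in the gas phase, in electronic energy, between the minima at the two ends of the path. It shows a reaction energy of -40.0 kcal/mol at ωB97M-V/def2-TZVP//B3LYP-D3(BJ)/def2-SVP in the gas phase, in electronic energy, between the minima at the two ends of the path.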